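The forecaster could see the drawn structures, the list of bonds that change, the chair arrangement and the level and medium of the calculation; no energy, no length and no bond order was available to it. The reactant is `[CH2:4]=[CH:8][O:2][CH2:7]/[CH:3]=[CH:5]/O[Si](C)(C)C` and the product is `[CH2:7]=[CH:3][C@H:5]([CH2:4][CH:8]=[O:2])O[Si](C)(C)C`. In the reactant the oxygen O2 joins the vinyl carbon C8 to the methylene carbon C7. C8 carries a double bond to the terminal carbon C4. C7 is joined to C3, and C3 is doubly bonded to C5, the carbon that bears the trimethylsilyloxy group. In the course of the step C4-C5 forms and O2-C7 breaks. In the drawn structures C8-O2 rises to a double bond, giving the aldehyde group, and C7-C3 rises to a double bond, giving a terminal alkene. C4-C8 drops to a single bond, and C3-C5 drops to a single bond. The reacting atoms form a ring of six atoms in the shape of a chair.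

From these structures the forecaster reasoned toward a barrier. It reasoned that the oxygen substituent on C5 should stabilise positive character on the allyl fragment as the bond from oxygen to C7 loosens. The forecaster concluded that this stabilisation should bring the barrier below the value it assumed for an allyl vinyl ether lacking the substituent. The silyl group was thought to be remote, and the forecaster expected it to add nothing of weight to the barrier.

The same argument shaped the expected geometry. The forecaster pictured a more dissociative saddle point, in which the breaking bond would be stretched somewhat further than in the parent case. The forming carbon-carbon contact was expected to stay long, with the two fragments bound only weakly to one another. Both bonds should then be partly made and partly broken, and the forecaster judged that the transfer of bond order would stand near its midpoint. It reasoned further that the energy released on forming the aldehyde group should keep the saddle point from sliding toward the product side.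

The geometry comes first. The optimised saddle point has a C4-C5 distance of 2.39 Å at the transition state, against a C4-C5 distance of 1.54 Å at the product end of the path. The blind forecast of 2.30 Å for C4-C5 at the transition state is 0.09 Å shorter than the calculated value and counts as a hit. The bond from the ether oxygen to the methylene carbon starts from an O2-C7 distance of 1.43 Å at the reactant end of the path and reaches an O2-C7 distance of 2.04 Å at the transition state. As to this second distance, the forecast of 1.95 Å for O2-C7 is 0.09 Å shorter than the calculated value and counts as a hit.

How far has each bond come at that point? Here bond orders are Wiberg bond orders in the IAO basis and charges are IAO charges, at B3LYP-D3(BJ)/def2-SVP. In the calculation C4-C5 has covered 29% of the way to its product bond order at the transition state, while O2-C7 has covered 63% of the way to its product bond order. For the pair, on average the two forming and breaking bonds stand at 46% of their change in bond order. On the position of the saddle point along the path: the blind forecast that the transition state would be central holds: the saddle point is central.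

The energy remains. For what follows, barriers are counted from the minimum at the reactant end of the path; unless something else is named they are given in electronic energy, in the gas phase, at PBE0-D3(BJ)/def2-SVP//B3LYP-D3(BJ)/def2-SVP. The calculation finds a reaction energy in electronic energy between the minima at the two ends of the path at PBE0-D3(BJ)/def2-SVP//B3LYP-D3(BJ)/def2-SVP in the gas phase that comes to -11.1 kcal/mol. The climb to the chair comes out as a 29.0 kcal/mol barrier in electronic energy above the minimum at the reactant end of the path at PBE0-D3(BJ)/def2-SVP//B3LYP-D3(BJ)/def2-SVP in the gas phase. Against that number, the blind forecast of 23.0 kcal/mol for the barrier in electronic energy above the minimum at the reactant end of the path at PBE0-D3(BJ)/def2-SVP//B3LYP-D3(BJ)/def2-SVP in the gas phase lies 6.0 kcal/mol under the calculated value.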